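`C[C:2]1=[C:4](N)[CH2:8][C:9](=O)O1`

Look at the bonds with me. C9-C2 forms and C8-C9 breaks; that is the whole of the making and breaking when you set `C[C:2]1=[C:4](N)[CH2:8][C:9](=O)O1` beside `C[C@@:2]1([C:4](N)=[CH2:8])O[C:9]1=O`. Alongside these, C2-C4 drops to a single bond, and C8-C4 rises to a double bond.

What sits around these atoms? In the reactant you have a ring of five atoms: the ring oxygen, C2, C4, C8 and C9. C2 carries a methyl group and is bonded to the ring oxygen. C4 carries the amino group. C8 is a methylene group, and C9 is the carbonyl carbon, itself bonded to the ring oxygen. In the product the ring holds only three atoms: C2, the oxygen and C9. C4, with its amino group and with C8 as a methylene end, now hangs outside that ring as a substituent on C2.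

So the carbonyl carbon changes partners, from C8 to C2, and the four reacting atoms C2, C4, C8 and C9 form a ring of four at the saddle point. How close is C9 to each partner there? The calculation gives lengths of 1.73 Å for C9-C2 and 2.07 Å for C8-C9 at the transition state.

Lengths of two different bonds tell you only so much, so ask for bond orders. A word on what they mean: charges are IAO charges and bond orders are Wiberg bond orders in the IAO basis, at B3LYP-D3(BJ)/def2-SVP on the data set's geometries. How far has each bond come? The calculation finds that C9-C2 has made 59% of its change in bond order at the transition state, and that C8-C9 has made 57% of its change in bond order. Which of the two is further along? By the calculation, at the transition state, C9-C2 and C8-C9 are about equally far along. And where does the saddle point stand between the two sides? By the same measure, this is a central transition state.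

What about the two bonds that only change order? The calculation gives a C8-C4 bond order of 1.31 at the transition state and a C2-C4 bond order of 1.24.

Does C8 carry charge while its bond to C9 is stretched? The calculation puts a charge of -0.41 e on C8, next to a charge of 0.51 e on C9.

Now you can ask about energies, and you need the convention for them: the level is B3LYP-D3/TZVP in the gas phase and the energies are given in electronic energy, unless something else is named; a barrier is counted from the reactant as the data set optimised it on its own. The energies are the RGD1 data set's own, at B3LYP-D3/TZVP; the set assigned the saddle point to this reaction with a trained classifier and reports no path followed from it at a DFT level; bond orders and charges are ours, at B3LYP-D3(BJ)/def2-SVP on the data set's geometries. How high is the climb? The calculation gives a 74.1 kcal/mol barrier in electronic energy at B3LYP-D3/TZVP in the gas phase (above the reactant as the data set optimised it on its own). How do the two sides compare? The calculation gives a reaction energy of 30.7 kcal/mol in electronic energy at B3LYP-D3/TZVP in the gas phase (between the molecules of the two sides, each as the data set optimised it on its own). And the way back? For that the calculation gives a reverse barrier of 43.4 kcal/mol in electronic energy at B3LYP-D3/TZVP in the gas phase (above the product as the data set optimised it on its own).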